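A: Take `COc1cccc(/[N:5]=[CH:8]/[C:3](C(F)(F)F)=[N+:1]=[N-:9])c1>>COc1cccc(-[n:5]2[cH:8][c:3](C(F)(F)F)[n:1][n:9]2)c1`: a methoxyphenyl ring sits on N5, C8 carries one hydrogen, the trifluoromethyl group sits on C3, and N9 is the end of the diazo group.

B: What kind of step is that?

A: As drawn, from left to right, this step is a ring closure of an alpha-diazoimine to a 1,2,3-triazole.

B: Which atoms have to meet?

A: N9 has to reach N5, and N5-N9 forms. The product holds a five-membered ring.

B: What would one expect from those groups, with no energies in hand?

A: The forecaster reasoned that the trifluoromethyl group would pull density from N9 and also make it a better electrophile toward N5, with a small net effect on the barrier. The forecaster thought that the methoxyphenyl ring would delocalise the lone pair on N5 and raise the barrier slightly. It reasoned that the chain would need only rotation about C8-C3 and some pyramidalisation at the nitrogens. The forecaster expected a transition state reached early with little charge separation.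

B: And the energy of the whole step?

A: The forecaster argued that the diazo compound would be energy-rich and that a nitrogen-nitrogen sigma bond would be gained at the cost of one pi bond. The new triazole ring should then leave the closure well downhill.

B: How high is the climb, then?

A: The setting, unless another is named: electronic energy, ωB97M-V/def2-TZVP//B3LYP-D3(BJ)/def2-SVP, the gas phase, with a barrier measured from the minimum at the reactant end of the path. The closure needs a barrier of 8.4 kcal/mol at ωB97M-V/def2-TZVP//B3LYP-D3(BJ)/def2-SVP in the gas phase, in electronic energy, above the minimum at the reactant end of the path. The blind forecast of 17.0 kcal/mol for the barrier in electronic energy above the minimum at the reactant end of the path at ωB97M-V/def2-TZVP//B3LYP-D3(BJ)/def2-SVP in the gas phase was 8.6 kcal/mol too high.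

B: What do other levels give on the same geometries?

A: The barrier in electronic energy above the minimum at the reactant end of the path in the gas phase, always with the saddle point and the minima on both sides as optimised at B3LYP-D3(BJ)/def2-SVP, comes to 5.7 kcal/mol at B3LYP-D3(BJ)/def2-SVP, 6.2 kcal/mol at B3LYP/6-31G(d), 5.6 kcal/mol at B3LYP-D3(BJ)/6-31G(d), 8.7 kcal/mol at ωB97X-D/def2-TZVP and 8.4 kcal/mol at ωB97M-V/def2-TZVP.

B: Set each against the level of the geometries.

A: Starting with the smaller basis set, going from B3LYP-D3(BJ)/def2-SVP to B3LYP/6-31G(d)//B3LYP-D3(BJ)/def2-SVP, in electronic energy in the gas phase, moves the barrier, counted from the minimum at the reactant end of the path, by 0.5 kcal/mol: the two values count as about the same (this shift includes the effect of dropping the dispersion correction). With dispersion kept, going from B3LYP-D3(BJ)/def2-SVP to B3LYP-D3(BJ)/6-31G(d)//B3LYP-D3(BJ)/def2-SVP, in electronic energy in the gas phase, moves the barrier, counted from the minimum at the reactant end of the path, by 0.1 kcal/mol: the two values count as about the same. For the range-separated functional, going from B3LYP-D3(BJ)/def2-SVP to ωB97X-D/def2-TZVP//B3LYP-D3(BJ)/def2-SVP, in electronic energy in the gas phase, raises the barrier, counted from the minimum at the reactant end of the path, by 3.0 kcal/mol.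

B: Where does the step lead?

A: The closure has a -20.9 kcal/mol reaction energy at B3LYP-D3(BJ)/def2-SVP in the gas phase, in electronic energy, between the minima at the two ends of the path. The triazole lies at a -25.0 kcal/mol reaction energy at ωB97M-V/def2-TZVP//B3LYP-D3(BJ)/def2-SVP in the gas phase, in electronic energy, between the minima at the two ends of the path. The blind forecast of -30.0 kcal/mol for the reaction energy in electronic energy between the minima at the two ends of the path at ωB97M-V/def2-TZVP//B3LYP-D3(BJ)/def2-SVP in the gas phase was 5.0 kcal/mol too low.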